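`CS(=O)(=O)[C:2]([CH:4]=[CH2:5])=[CH2:7].C[N:6]=[O:8]`

Student: If a paper quotes one barrier for this cycloaddition, how far does that number differ from one level of theory to another?

Tutor: Begin with the bonds, and let the energies wait. Two new bonds have to be made: C5-N6 forms between the vinyl end of `[CH2:5]=[CH:4][C:2](=[CH2:7])S(C)(=O)=O` and the nitrogen of `C[N:6]=[O:8]`, and C7-O8 forms between the other methylene end and the oxygen. No bond is broken outright. Inside the carbon chain, C5-C4 drops to a single bond and C2-C7 drops to a single bond, while C4-C2 rises to a double bond. In the nitroso partner, N6-O8 drops to a single bond. The methylsulfonyl group stays on C2 throughout, and the methyl group stays on N6. With labels the whole step is `CS(=O)(=O)[C:2]([CH:4]=[CH2:5])=[CH2:7].C[N:6]=[O:8]>>CS(=O)(=O)[C:2]1=[CH:4][CH2:5][N:6](C)[O:8][CH2:7]1`, and the product `CN1CC=C(S(C)(=O)=O)CO1` holds a six-membered ring as drawn.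

At the saddle point the reacting atoms C2, C4, C5, N6, O8 and C7 form a ring of six atoms, and its shape is exo. That saddle point and the minima on both sides of it were optimised at B3LYP-D3(BJ)/def2-SVP in the gas phase. Each further level is a single point on those same structures.

Two questions are open. How high is the climb at the geometry's own level, and what does each other level make of it? A convention is needed before any energy: unless something else is named, an energy here is an electronic energy at B3LYP-D3(BJ)/def2-SVP in the gas phase, and a barrier is counted from the separated molecules.

For the geometry's own level the result is a barrier of 8.5 kcal/mol in electronic energy above the separated molecules at B3LYP-D3(BJ)/def2-SVP in the gas phase. Staying with the same family of names, the dispersion-free variants come next. One of them yields a barrier of 14.2 kcal/mol in electronic energy above the separated molecules at B3LYP/6-31G(d)//B3LYP-D3(BJ)/def2-SVP in the gas phase. Its neighbour yields a barrier of 14.5 kcal/mol in electronic energy above the separated molecules at B3LYP/def2-SVP//B3LYP-D3(BJ)/def2-SVP in the gas phase. Then comes a barrier of 7.7 kcal/mol in electronic energy above the separated molecules at PBE0-D3(BJ)/def2-SVP//B3LYP-D3(BJ)/def2-SVP in the gas phase. The remaining pair share one name and differ in basis set. Here the calculation finds a barrier of 16.1 kcal/mol in electronic energy above the separated molecules at ωB97X-D/6-311+G(d,p)//B3LYP-D3(BJ)/def2-SVP in the gas phase. Beside it stands a barrier of 17.9 kcal/mol in electronic energy above the separated molecules at ωB97X-D/def2-TZVP//B3LYP-D3(BJ)/def2-SVP in the gas phase.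

What about the energy of the reaction itself? At the geometry's own level the step has a reaction energy of -35.5 kcal/mol in electronic energy between the separate, relaxed molecules of the two sides at B3LYP-D3(BJ)/def2-SVP in the gas phase.

Now the shifts against the geometry's own level, in the same order. In electronic energy in the gas phase, the change from B3LYP-D3(BJ)/def2-SVP to B3LYP/6-31G(d)//B3LYP-D3(BJ)/def2-SVP raises the barrier, counted from the separated molecules, by 5.7 kcal/mol. What the dispersion term alone does has its own number: at B3LYP-D3(BJ)/def2-SVP, in electronic energy, the D3(BJ) dispersion term lowers the barrier, counted from the separated molecules, by 5.9 kcal/mol. In electronic energy in the gas phase, the change from B3LYP-D3(BJ)/def2-SVP to PBE0-D3(BJ)/def2-SVP//B3LYP-D3(BJ)/def2-SVP moves the barrier, counted from the separated molecules, by 0.8 kcal/mol, which counts as about the same. In electronic energy in the gas phase, the change from B3LYP-D3(BJ)/def2-SVP to ωB97X-D/6-311+G(d,p)//B3LYP-D3(BJ)/def2-SVP raises the barrier, counted from the separated molecules, by 7.6 kcal/mol. In electronic energy in the gas phase, the change from B3LYP-D3(BJ)/def2-SVP to ωB97X-D/def2-TZVP//B3LYP-D3(BJ)/def2-SVP raises the barrier, counted from the separated molecules, by 9.3 kcal/mol.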